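The bonds to be made and broken are those of `O=C1C[CH2:8][C:9](=O)[CH2:6][C:1]1=O>>O=[C:9]=[CH2:6].O=C1C[CH2:8][C:1]1=O`. C8-C1 forms. C6-C1 breaks. C8-C9 breaks. C6-C9 rises to a double bond.

Steps of two public data sets, computed anew, with the same pattern of forming, breaking and order-changing bonds between the same elements make up its class.

The reactant is a six-membered carbocycle, neutral, with three ketone groups and three methylene groups in the ring and nothing but hydrogen on it beyond the three carbonyl oxygens. Going round from C1: this carbonyl carbon is bonded to C6 and to a second, unlabelled carbonyl carbon, and the two carbonyl groups stand adjacent as a vicinal diketone. C6 is a methylene carbon between the carbonyl carbons C1 and C9. C9 bears the third ketone oxygen and is bonded to C6 and C8. C8 is a methylene carbon, and its other ring neighbour is an unlabelled methylene carbon, which is bonded in turn to the unlabelled carbonyl carbon.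

Of the four reacting atoms, then, C1 and C9 are carbonyl carbons, and C6 and C8 are methylene carbons. All four are members of the one ring, and each bears only its ring neighbours and its own oxygen or hydrogens. The bond between C6 and C9 stands between the two ring bonds that are lost, and these two carbons depart the ring as a unit. At the saddle point the reacting atoms C1, C6, C9 and C8 form a ring of four atoms.

One molecule formed is ketene, with C9 bearing its oxygen and C6 a methylene end. The other is a cyclobutane dione, in which C1 keeps its oxygen and C8 its two hydrogens, and the new bond C8-C1 closes a four-membered ring.

On geometries from B3LYP-D3(BJ)/def2-SVP throughout: electronic energies in the gas phase, with barriers from the minimum at the reactant end of the path.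

This step's barrier reads 86.7 kcal/mol at M06-2X/def2-TZVP and 87.7 kcal/mol at ωB97M-V/def2-TZVP, a move by +1.0 kcal/mol.

Its class, 413 steps computed alike, has a median of +0.6 kcal/mol for that change, with eight of ten from -0.9 kcal/mol to +1.7 kcal/mol: this step lies inside that span.

The barrier at M06-2X/def2-TZVP with the class's median added came within 1.5 kcal/mol of the barrier at ωB97M-V/def2-TZVP in eight of ten or more of these steps: allow for as much on a next step of the class.

For this step the sum is 87.3 kcal/mol and the barrier at ωB97M-V/def2-TZVP 87.7 kcal/mol: 0.4 kcal/mol apart, within the allowance; taken as it is, the barrier at M06-2X/def2-TZVP misses that at ωB97M-V/def2-TZVP by 1.0 kcal/mol; this step is one of the 413 steps counted.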